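Take the reaction as drawn, `COC[S:6]C.Fc1cc(F)cc([C:4](=[O:1])[O:9][OH:7])c1>>COC[S@:6](C)=[O:7].Fc1cc(F)cc([C:4]([OH:1])=[O:9])c1`, and begin with what sits on the reacting atoms. S6 is a sulfide sulfur with two carbon neighbours: a methyl group on one side and a methoxymethyl group on the other. The oxygen of that methoxymethyl group stands one carbon away from S6, and it bears no label. The second partner is a peroxy acid. Its C4 is attached to a benzene ring with two fluorines, both meta to C4. C4 also bears O1 as a carbonyl oxygen and O9 through a single bond. O9 is joined to O7, and O7 carries H7. So you can read a chain of connected atoms from O1 through C4, O9 and O7 to H7.

Now compare the two sides of the arrow. Which oxygen does the sulfur take? On the product side S6 holds O7, the terminal oxygen of the peroxide, so S6-O7 forms and O7-O9 breaks. Where does H7 go? You find it on O1, the former carbonyl oxygen, so O7-H7 breaks and H7-O1 forms. And C4? It keeps its ring and both its oxygens, but their roles are exchanged: O9-C4 rises to a double bond, and C4-O1 drops to a single bond. Count them: two bonds form and two break, all in the same step. The products are a sulfoxide, drawn with a defined configuration at S6, and the carboxylic acid with its ring untouched.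

How high is the barrier for this step?

Each number in a solvent rests on single points at the gas-phase geometries, in electronic energy at B3LYP-D3(BJ)/def2-SVP, and is set against the gas phase; the barrier is counted from the complex of the two partners; up to 0.5 kcal/mol counts as about the same. The calculation finds a barrier of 14.0 kcal/mol in the gas phase. With the conductor-like model, acetonitrile lowers the barrier by 3.3 kcal/mol; toluene lowers it by 1.7 kcal/mol. With SMD, acetonitrile lowers the barrier by 2.5 kcal/mol; toluene lowers it by 1.3 kcal/mol. The two continuum models part most for acetonitrile: SMD gives a barrier 0.8 kcal/mol higher than the conductor-like model. The charges are IAO charges. The named atoms are S6, the sulfide sulfur, along with C4, O1, O9, O7 and H7 of the peroxy acid group, and at them S6-O7 and H7-O1 form, O7-H7 and O7-O9 break, O9-C4 rises to a double bond and C4-O1 drops to a single bond. The named atoms bear 0.57 e more charge, whatever its sign, at the transition state than at the reactant end of the path. Of every 100 steps computed alike whose named atoms bear over 0.10 e more charge, signs aside, at the transition state, acetonitrile in the conductor-like model lowers the barrier in 62, leaves it about the same in 21 and raises it in 17: this step is one of the 62 with the lower barrier; in SMD acetonitrile lowers this step's barrier.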